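Two structures on the page, and the forecaster's first thought would be of how the ends of each should meet. The reaction as drawn is `CC[C:5](C)=[N+:6]=[N-:8].CC(=O)OC[C:4]#[C:1]C>>CC[C@:5]1(C)[N:6]=[N:8][C:4](COC(C)=O)=[C:1]1C`. As drawn, from left to right, this step is a 1,3-dipolar cycloaddition of a diazo compound to an alkyne. Partner A is `CC[C:5](C)=[N+:6]=[N-:8]`, which bears C5, N6 and N8, and partner B is `C[C:1]#[C:4]COC(C)=O`, which bears C1 and C4. The drawing itself settles what must change: C5-C1 and N8-C4 are the new bonds, and C5, N6, N8, C4 and C1 close into a ring of five atoms. C5 carries a methyl and an ethyl group, C1 carries a methyl group, and C4 carries a methylene that bears the ester group.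

The two alkyl groups on C5 should push up the highest filled orbital of partner A and make it the nucleophile. They should also make C5 a hard place to approach, since it would become a quaternary centre in the product. The ester group of partner B should pull only weakly from its place one carbon off the triple bond. The forecaster concluded that partner B would behave as an unactivated alkyne. The forecaster reasoned that bending the alkyne carbons would cost energy too. The forecaster judged the height of the barrier from those points.

The forecaster reasoned that the carbon end of the dipole would be the more nucleophilic one. The forecaster thought that C4 would be slightly poor in electrons. C5-C1 should therefore be the shorter of the two forming bonds at the transition state. The forecaster argued that the substituted C5 would keep the difference between the two lengths in check. The step should release a great deal of energy, since two sigma bonds would form at the cost of the alkyne's pi bond and the pi system of the diazo group. The forecaster concluded that the transition state would lie early. Both forming bonds should still be long against their final lengths there.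

Now to the calculation, starting with the shape of the path. The path runs in one stage. A chemist would go straight to the saddle point and put a ruler on the new carbon-carbon contact. The optimised structure has C5-C1 at 2.30 Å at the transition state. The forecast of 2.20 Å for C5-C1 turned out 0.10 Å too short, which counts as a hit. The nitrogen-to-carbon contact is next, and the same structure shows N8-C4 at 2.32 Å. The forecast of 2.40 Å for N8-C4 turned out 0.08 Å too long, which counts as a hit. Distances mean more with a yardstick beside them, and the finished ring supplies one. The path ends with C5-C1 at 1.51 Å at the product end of the path and N8-C4 at 1.43 Å.

A ruler is one measure of progress, and electrons shared between atoms are another. By bond order is meant the Wiberg bond order in the IAO basis, at B3LYP-D3(BJ)/def2-SVP. In those terms the saddle point carries a C5-C1 bond order of 0.27 at the transition state and an N8-C4 bond order of 0.23. Inside the partners, the same structure has a C5-N6 bond order of 1.29, a C1-C4 bond order of 2.50 and an N6-N8 bond order of 2.27. C5-C1 stands at 28% of its change in bond order, and N8-C4 stands at 21% of its change in bond order. The two forming bonds have made 24% of their change in bond order on average. Where on the path, then, does the saddle point sit? The blind forecast that the transition state would be early holds: the transition state is early.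

With the geometry settled, the orbitals and the energy bill come next. What follows is electronic energy with zero-point energy at ωB97M-V/def2-TZVP on geometries from B3LYP-D3(BJ)/def2-SVP in the gas phase, with each barrier counted from the separated molecules, wherever nothing else is named. Partner A brings the HOMO of partner A at -5.3 eV at B3LYP-D3(BJ)/def2-SVP and the LUMO of partner A at -1.0 eV at B3LYP-D3(BJ)/def2-SVP. Partner B brings the HOMO of partner B at -7.1 eV at B3LYP-D3(BJ)/def2-SVP and the LUMO of partner B at 0.2 eV at B3LYP-D3(BJ)/def2-SVP. Two pairings are open between them. The gap from the HOMO of partner B to the LUMO of partner A at B3LYP-D3(BJ)/def2-SVP, 6.1 eV, is larger than the gap from the HOMO of partner A to the LUMO of partner B at B3LYP-D3(BJ)/def2-SVP, 5.6 eV.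

The bill for reaching the saddle point comes in parts, and the opening item is the reshaping of each partner. The electronic distortion energy of partner B at B3LYP-D3(BJ)/def2-SVP in the gas phase, 11.0 kcal/mol, is smaller than that of partner A, 14.8 kcal/mol. Against that bill stands an electronic interaction energy of -17.7 kcal/mol between the two distorted partners at the transition state at B3LYP-D3(BJ)/def2-SVP in the gas phase. The 14.8 kcal/mol of electronic energy to distort partner A, the 11.0 kcal/mol of electronic energy to distort partner B and the electronic interaction energy of -17.7 kcal/mol between them add up to the barrier of 8.1 kcal/mol in electronic energy above the separated molecules at B3LYP-D3(BJ)/def2-SVP in the gas phase.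

Anyone choosing a reaction medium will ask what a continuum around the molecules does to that figure. At B3LYP-D3(BJ)/def2-SVP, in electronic energy, a conductor-like polarizable continuum model of toluene in place of the gas phase moves the barrier, counted from the separated molecules, by 0.8 kcal/mol: the two values count as about the same. Next, at B3LYP-D3(BJ)/def2-SVP, in electronic energy, a conductor-like polarizable continuum model of acetonitrile in place of the gas phase raises the barrier, counted from the separated molecules, by 1.3 kcal/mol.

The step as a whole comes with a -58.5 kcal/mol reaction energy between the separate, relaxed molecules of the two sides, in electronic energy with zero-point energy at ωB97M-V/def2-TZVP//B3LYP-D3(BJ)/def2-SVP in the gas phase. That leaves the climb itself, taken up a ladder of methods. Level after level on the same structures (the saddle point and the minima on both sides, from B3LYP-D3(BJ)/def2-SVP), the barrier in electronic energy with zero-point energy above the separated molecules in the gas phase reads 9.3 kcal/mol at B3LYP-D3(BJ)/def2-SVP, 11.9 kcal/mol at B3LYP-D3(BJ)/def2-TZVP, 12.6 kcal/mol at ωB97X-D/6-311+G(d,p), 14.8 kcal/mol at ωB97X-D/def2-TZVP and 12.4 kcal/mol at ωB97M-V/def2-TZVP. The blind forecast of 17.0 kcal/mol for the barrier in electronic energy with zero-point energy above the separated molecules at ωB97M-V/def2-TZVP//B3LYP-D3(BJ)/def2-SVP in the gas phase turned out 4.6 kcal/mol too high.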